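The reactant `CC(=O)[C@@H:7]1[C:8](=O)[O:5][C:3]1=C(C)C` carries an acetyl group and one hydrogen on C7, and on C3 an exocyclic double bond to a carbon with two methyl groups. The reaction as drawn is `CC(=O)[C@@H:7]1[C:8](=O)[O:5][C:3]1=C(C)C>>CC(=O)[CH:7]=[C:3]=C(C)C.O=[C:8]=[O:5]`. The step drawn here, read from left to right, is a loss of carbon dioxide from a 4-alkylidene beta-lactone to an allene.

What holds these two carbons together? They are directly bonded within a four-membered ring that also contains C8 and O5. C8 bears an exocyclic carbonyl oxygen, and O5 links C8 to C3. C7 is the one stereocentre of the molecule.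

Which bonds are lost? C7-C8 and O5-C3 break, two bonds on opposite edges of the ring, and the ring comes apart into two molecules.

What is new in the products? In `O=[C:8]=[O:5]`, C8-O5 rises to a double bond, and C8 now bears two double bonds to oxygen. In `CC(=O)[CH:7]=[C:3]=C(C)C`, C7-C3 rises to a double bond. C3 now bears two double bonds, one to C7 and one to the carbon with the two methyl groups. C7 now bears that double bond, the hydrogen and the acetyl group.

Counted from the reactant at its lowest located minimum: electronic energies, gas phase, geometries from B3LYP-D3(BJ)/def2-SVP throughout. -3.8 kcal/mol: by so much this step's barrier moves from B3LYP-D3(BJ)/def2-SVP, 40.4 kcal/mol, to B3LYP-D3(BJ)/def2-TZVP, 36.6 kcal/mol. Of its class 60 steps are computed alike: for them that move has a median of -3.6 kcal/mol, and eight of ten lie between -4.1 kcal/mol and -2.8 kcal/mol: this step lies inside that span. What carries over to a next step computed alike is the barrier at B3LYP-D3(BJ)/def2-SVP plus the class's median, with an allowance of 0.8 kcal/mol, as an estimate of the barrier at B3LYP-D3(BJ)/def2-TZVP: the sum lay that near in eight of ten or more of the steps counted. If nothing is added, this step's barrier at B3LYP-D3(BJ)/def2-SVP is 3.8 kcal/mol off the one at B3LYP-D3(BJ)/def2-TZVP; once the median is added the distance is 0.2 kcal/mol (the sum: 36.8 kcal/mol): within the allowance. The 60 steps counted include this step. With the geometries unchanged, a better level, ωB97M-V/def2-TZVP, gives this step a barrier of 43.9 kcal/mol.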